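What happens to the sulfur and the oxygen in this reaction, bond by bond, and how high is the climb?

Begin with the ring of atoms in which the bonds change, and read it off the reaction as drawn: `C[Si](C)(C)[C:4](=[CH2:6])[CH2:5][O:2][C:9](C)=[S:1]>>C[Si](C)(C)[C:4]([CH2:6][S:1][C:9](C)=[O:2])=[CH2:5]`. Let us take it slowly and stay with the structures for a while. Walk round the left side: S1 is double-bonded to C9, C9 is joined to O2, O2 to C5, C5 to C4, and C4 is double-bonded to C6. A new bond between C6 and S1 closes this chain into a ring of six atoms. C9 also carries a methyl group, and C4 carries the trimethylsilyl group, which stays on it on the right side. There S1 is joined to C6, C9 is double-bonded to O2, and the double bond runs between C4 and C5.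

As drawn, from left to right, this step is a concerted [3,3] rearrangement of an O-allylic thiono compound to the S-allylic thiolo compound.

So S1-C6 forms and O2-C5 breaks. C9-O2 rises to a double bond and S1-C9 drops to a single bond, while C5-C4 rises to a double bond and C4-C6 drops to a single bond.

Two conventions are needed before we walk the path. For the bonds, charges are IAO charges and bond orders are Wiberg bond orders in the IAO basis. For the heights, energies are given in electronic energy at B3LYP-D3(BJ)/def2-SVP in the gas phase, unless something else is named, and a barrier is counted from the minimum at the reactant end of the path.

Where does the transition state lie? The transition state comes at 33% of the stretch of the path in which the bonds change. Look at S1-C6 and O2-C5 there: 33% of the way along the stretch of the path in which the bonds change the electronic energy at B3LYP-D3(BJ)/def2-SVP in the gas phase lies 28.4 kcal/mol above the minimum at the reactant end of the path; S1-C6 measures 2.63 Å (bond order 0.27), O2-C5 measures 1.91 Å (0.42). The step has a barrier above the minimum at the reactant end of the path, in electronic energy at B3LYP-D3(BJ)/def2-SVP in the gas phase that comes to 28.4 kcal/mol. Beside it stands a barrier above the minimum at the reactant end of the path, in electronic energy at ωB97M-V/def2-TZVP//B3LYP-D3(BJ)/def2-SVP in the gas phase that comes to 33.1 kcal/mol.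

How does this transition state rate on the scale from early to late? At the transition state the two forming and breaking bonds stand, on average, at 40% of their change in bond order; under 40% counts as early and over 60% as late, so it is central; the per cent of the stretch measures something else, the place on the way. At the transition state the six reacting atoms form a chair.

Do S1-C6 and O2-C5 change together or one after the other? Along the path O2-C5 changes before S1-C6. And by what point has each of them made half of its change? O2-C5 has made half of its change by 32% of the stretch of the path in which the bonds change, and S1-C6 has made half of its change by 51% of that stretch. Which of the two has come further at the transition state? At the transition state, O2-C5 is further along than S1-C6. The path runs in one stage.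

Now turn again to S1-C6 and O2-C5, towards the close of the stretch: 98% of the way along the stretch of the path in which the bonds change the electronic energy at B3LYP-D3(BJ)/def2-SVP in the gas phase lies 5.2 kcal/mol above the minimum at the reactant end of the path; S1-C6 measures 1.97 Å (bond order 0.89), O2-C5 measures 2.55 Å (0.03). At 98% of that stretch the path is not yet at its end: the energy there lies 16.7 kcal/mol above the minimum at the product end of the path. The calculation gives a reaction energy of -11.5 kcal/mol between the minima at the two ends of the path, in electronic energy at B3LYP-D3(BJ)/def2-SVP in the gas phase.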